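`C1CC1/[CH:8]=[CH:7]/[CH:2]=[CH2:1].N#C/[CH:3]=[CH:5]/C#N`

I start with the bonds. C1-C3 forms and C8-C5 forms. These are the two new bonds between the diene `[CH2:1]=[CH:2]/[CH:7]=[CH:8]/C1CC1` and its partner `N#C/[CH:3]=[CH:5]/C#N`. Inside the diene, C1-C2 drops to a single bond and C7-C8 drops to a single bond. C2-C7 rises to a double bond. In the dinitrile, C3-C5 drops to a single bond. I write the whole step down once: `C1CC1/[CH:8]=[CH:7]/[CH:2]=[CH2:1].N#C/[CH:3]=[CH:5]/C#N>>N#C[C@@H:3]1[CH2:1][CH:2]=[CH:7][C@@H:8](C2CC2)[C@H:5]1C#N`. C8 carries the cyclopropyl group, C1 is the methylene end. C3 and C5 each carry a cyano group. The product `N#C[C@H]1[C@H](C#N)CC=C[C@H]1C1CC1` holds a new carbocycle of six members, with the cyclopropane still attached.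

At the saddle point the reacting atoms form a ring of six atoms: C1, C2, C7, C8, C5, C3. I fix that and move on.

Now I need energies, and a convention comes with them: the level is B3LYP-D3(BJ)/def2-SVP in the gas phase and the energies are given in electronic energy, unless something else is named; a barrier is counted from the separated molecules. The other levels are single points on the structures optimised there. How does the barrier differ when I go from the geometry's own level to each of the others? By how much, and which way?

I take the shifts one level at a time. I keep the method and swap the basis set: in electronic energy in the gas phase, the change from B3LYP-D3(BJ)/def2-SVP to B3LYP-D3(BJ)/6-31G(d)//B3LYP-D3(BJ)/def2-SVP moves the barrier, counted from the separated molecules, by 1.0 kcal/mol, which counts as about the same. Next level: in electronic energy in the gas phase, the change from B3LYP-D3(BJ)/def2-SVP to M06-2X/6-311+G(d,p)//B3LYP-D3(BJ)/def2-SVP raises the barrier, counted from the separated molecules, by 2.4 kcal/mol. Then the next: in electronic energy in the gas phase, the change from B3LYP-D3(BJ)/def2-SVP to PBE0-D3(BJ)/def2-TZVP//B3LYP-D3(BJ)/def2-SVP moves the barrier, counted from the separated molecules, by 0.2 kcal/mol, which counts as about the same. Two range-separated levels remain. For one of them, in electronic energy in the gas phase, the change from B3LYP-D3(BJ)/def2-SVP to ωB97M-V/def2-TZVP//B3LYP-D3(BJ)/def2-SVP raises the barrier, counted from the separated molecules, by 5.2 kcal/mol. For the other, in electronic energy in the gas phase, the change from B3LYP-D3(BJ)/def2-SVP to ωB97X-D/def2-TZVP//B3LYP-D3(BJ)/def2-SVP raises the barrier, counted from the separated molecules, by 6.3 kcal/mol.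

What are the barriers themselves, in that same order of levels? I set them side by side: with the saddle point and the minima on both sides kept as optimised at B3LYP-D3(BJ)/def2-SVP, the barrier in electronic energy above the separated molecules in the gas phase comes to 8.6 kcal/mol at B3LYP-D3(BJ)/def2-SVP, 7.6 kcal/mol at B3LYP-D3(BJ)/6-31G(d), 11.0 kcal/mol at M06-2X/6-311+G(d,p), 8.4 kcal/mol at PBE0-D3(BJ)/def2-TZVP, 13.8 kcal/mol at ωB97M-V/def2-TZVP and 14.9 kcal/mol at ωB97X-D/def2-TZVP.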